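For the step `CC[N:2](/[CH:3]=[N:6]/c1ccncc1)[C:4](C)=O>>CC/[N:2]=[CH:3]/[N:6](c1ccncc1)[C:4](C)=O`, how high is the barrier, how long are C4-N6 and C4-N2 at the transition state, and where does that transition state lie between reactant and product?

The forecaster could see the two structures, the bonds that change, the level and the medium; it could see no number of the calculation. In the reactant the acetyl carbon C4 stands on N2, which also carries the ethyl group and C3. C3 is double-bonded to N6, and N6 carries the pyridyl ring. In the product C4 stands on N6. So C4-N6 forms, C4-N2 breaks, N2-C3 rises to a double bond and C3-N6 drops to a single bond. As drawn, from left to right, this step is a 1,3-shift of an acyl group between the two nitrogens of an amidine.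

The forecaster pictured one concerted motion through a cyclic arrangement of N2, C4, N6 and C3. The forecaster reasoned that the lone pair of N6 would be the nucleophile. It took that lone pair to be shared with the pyridyl ring and, mistakenly, with the amidine (an imine lone pair lies in the plane, outside the amidine π system), and so thought that the pair would have to turn partly out of conjugation to reach C4 at a cost in energy. The forecaster thought that N2 with its ethyl group would give a well stabilised amide that should be reluctant to release the acetyl group. It concluded that these costs would set the height of the barrier, and it guessed a figure for that height. The forecaster reasoned that a transfer between the two nitrogens of one amidine would be nearly symmetric, and that the transition state would be central. It expected a slightly less stable product, since the acetyl group would end on the less donating aryl nitrogen. That should make the forming C4-N6 bond somewhat shorter than the breaking C4-N2 bond. It guessed a value for each of the two bonds.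

Now the calculation, beginning with the height of the step. Unless something else is named, barriers are counted from the reactant at its lowest located minimum and given in free energy (harmonic, 1 atm), in the gas phase, at ωB97M-V/def2-TZVP//B3LYP-D3(BJ)/def2-SVP. For the climb itself, one set of structures, the saddle point and the minima on both sides as optimised at B3LYP-D3(BJ)/def2-SVP, gives a barrier in free energy (harmonic, 1 atm) above the reactant at its lowest located minimum in the gas phase of 36.3 kcal/mol at B3LYP-D3(BJ)/def2-SVP, 36.9 kcal/mol at B3LYP/6-31G(d), 40.4 kcal/mol at M06-2X/6-31G(d), 39.8 kcal/mol at M06-2X/def2-TZVP and 38.2 kcal/mol at ωB97M-V/def2-TZVP. The blind forecast of 29.0 kcal/mol for the barrier in free energy (harmonic, 1 atm) above the reactant at its lowest located minimum at ωB97M-V/def2-TZVP//B3LYP-D3(BJ)/def2-SVP in the gas phase lies 9.2 kcal/mol under the calculated value.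

The structure at the top of that climb has a single imaginary frequency of 316i cm-1. What do the two bonds at C4 measure there? For the forming bond, the path ends with C4-N6 measuring 1.42 Å at the product end of the path, and the saddle point shows C4-N6 measuring 1.79 Å at the transition state. The forecast of 1.85 Å for C4-N6 is 0.06 Å longer than the calculated value and counts as a hit. For the breaking bond, the path starts from C4-N2 measuring 1.42 Å at the reactant end of the path and arrives at C4-N2 measuring 1.80 Å at the transition state. The forecast of 1.95 Å for C4-N2 is 0.15 Å longer than the calculated value and counts as a hit.

How do the bonds and atoms of the moving unit look at this point? By bond order is meant the Wiberg bond order in the IAO basis, by charge the IAO charge, at B3LYP-D3(BJ)/def2-SVP. The two bonds at C4 show a C4-N6 bond order of 0.53 at the transition state and a C4-N2 bond order of 0.51. Inside the amidine the same structure shows an N2-C3 bond order of 1.54 and a C3-N6 bond order of 1.35. The moving carbon carries a charge of 0.43 e on C4 at the reactant end of the path and then a charge of 0.45 e on C4 at the transition state. The nitrogen that receives it starts with a charge of -0.32 e on N6 at the reactant end of the path and comes to a charge of -0.23 e on N6 at the transition state. The nitrogen that releases it starts with a charge of -0.16 e on N2 at the reactant end of the path and comes to a charge of -0.22 e on N2 at the transition state.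

There remains the question of position along the path. On that question, C4-N6 stands at 49% of its change in bond order, and C4-N2 stands at 53% of its change in bond order. For the pair, the two forming and breaking bonds have made 51% of their change in bond order on average. The blind forecast that the transition state would be central holds: this is a central transition state.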